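The bonds to be made and broken stand in `O=[c:5]1[o:8][n:3][c:6](-[c:9]2ccc(-c3ccc(F)cc3)nc2)[o:1]1>>O=[C:5]=[O:8].Fc1ccc(-c2cc[c:9]([N:3]=[C:6]=[O:1])cn2)cc1`: C9-N3 forms, and C9-C6, N3-O8 and C5-O1 break. The reactant holds a five-membered ring of two carbons, two oxygens and one nitrogen, and a pyridine ring is attached to it by a single bond. Round the ring that holds the oxygens, the atoms run C5, O8, N3, C6, O1, and O1 closes back onto C5. C5 carries a carbonyl oxygen outside the ring. C6 stands between N3 and O1 and bears C9 as its substituent. C9 is the pyridine carbon joined to C6, and both its ring neighbours bear hydrogen. One of these neighbours separates C9 from the pyridine nitrogen. The carbon para to C9, next to that nitrogen, bears a phenyl ring with a fluorine para to the link. Two molecules come out of the step. Carbon dioxide consists of C5, O8 and the carbonyl oxygen, and O8-C5 rises to a double bond. The other product is an isocyanate: C9 now bears N3, C6 has O1 as its one further partner, and C6-O1 rises to a double bond.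

The numbers of 50 reactions of our own computing, each, as drawn, a loss of carbon dioxide from a dioxazolone to an isocyanate (the Lossen type), stand together on a card (a summary in numbers, counted over reactions of one class) of this reaction's class; they all start from a 1,4,2-dioxazol-5-one whose position 3 bears a pyridin-3-yl ring with a group at its own position 6. The setting: electronic energy, ωB97M-V/def2-TZVP//B3LYP-D3(BJ)/def2-SVP, the gas phase; a barrier is measured from the minimum at the reactant end of the path. Half of the card's barriers lie under 44.5 kcal/mol, half over it; the middle eight tenths reach from 44.1 kcal/mol to 45.0 kcal/mol. On its own members, one left out at a time, the card's estimate errs by 0.3 kcal/mol on the mean and stays within two kcal/mol for 100% of them. For this reaction the estimate, the median of the other members, is 44.5 kcal/mol. This reaction's barrier from the calculation itself is 44.4 kcal/mol. That lies inside the span of the card's middle eight tenths. The estimate stands 0.1 kcal/mol too high, which is smaller than the 0.3 kcal/mol that the card errs by on the mean. At the saddle point, for C9-N3 eight of ten of the card's reactions have 2.13 Å to 2.16 Å, the card estimates 2.15 Å, and the calculation gives 2.14 Å; for C9-C6 eight of ten of the card's reactions have 1.52 Å to 1.53 Å, the card estimates 1.52 Å, and the calculation gives 1.52 Å; for N3-O8 eight of ten of the card's reactions have 1.91 Å to 1.95 Å, the card estimates 1.93 Å, and the calculation gives 1.93 Å; for C5-O1 eight of ten of the card's reactions have 2.06 Å to 2.20 Å, the card estimates 2.14 Å, and the calculation gives 2.10 Å.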